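Which bonds change in the step `CC(C)O[C:3]1=[CH:5][C@@:9](C)([C:7](C)=O)[CH:1]=[CH:6]1>>CC(C)O[C:3]1=[CH:6][CH:1]=[C:9](C)[C@@H:5]1[C:7](C)=O`, between which atoms, and what barrier does it have?

In the reactant `C[C:7](=O)[C@@:9]1(C)[CH:1]=[CH:6][C:3](OC(C)C)=[CH:5]1`, C9 carries a methyl group and an acetyl group, the latter bound through its carbonyl carbon C7, while C3 carries an isopropoxy group through its oxygen. As drawn, from left to right, this step is a [1,5]-sigmatropic shift of an acyl group around a cyclopentadiene ring.

The ring of the reactant holds five carbons. C9 is its one saturated member and the stereocentre of the molecule, bonded within the ring to C5 and C1. These two neighbours each bear one hydrogen and each belong to a ring double bond: C5-C3 on one side, C6-C1 on the other. The single bond C3-C6 joins those two double bonds, and C6 also bears one hydrogen.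

At the acyl carbon, C7-C9 breaks and C7-C5 forms, so the acetyl group ends on the ring carbon adjacent to C9. C7 keeps its methyl group and its carbonyl oxygen. Within the ring, C5-C3 drops to a single bond, C6-C1 drops to a single bond, C9-C1 rises to a double bond and C3-C6 rises to a double bond. The methyl group stays on C9, the isopropoxy group stays on C3, and the hydrogens on C1, C5 and C6 stay where they are.

In the product `C[C:7](=O)[C@H:5]1[C:9](C)=[CH:1][CH:6]=[C:3]1OC(C)C`, C5 is the saturated ring carbon and the new stereocentre, bearing the acetyl group and its hydrogen; C9 now bears the methyl group alone on a double bond, and the isopropoxy group stands on the new double bond C3-C6.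

Barriers from the reactant at its lowest located minimum, in electronic energy, in the gas phase, on geometries optimised at B3LYP-D3(BJ)/def2-SVP. The barrier of this step: 30.1 kcal/mol at M06-2X/def2-TZVP; 31.6 kcal/mol at ωB97M-V/def2-TZVP; the move, +1.5 kcal/mol. The class's own record, 60 steps computed alike: a median move of +1.5 kcal/mol, eight of ten from +1.1 kcal/mol to +1.9 kcal/mol: this step lies inside that span. The barrier at M06-2X/def2-TZVP with the class's median added came within 0.4 kcal/mol of the barrier at ωB97M-V/def2-TZVP in eight of ten or more of these steps: allow for as much on a next step of the class. Held against this step: the sum, 31.6 kcal/mol, lies 0.0 kcal/mol from the barrier at ωB97M-V/def2-TZVP, 31.6 kcal/mol: inside the allowance.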